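Both reactions join the same furan, `Br[c:4]1[cH:8][cH:5][cH:2]o1`, to an aldehyde. In the furan C4 carries the bromine and C2 a hydrogen, and both atoms are bonded to the ring oxygen. With the dimethoxymethyl aldehyde the reaction is drawn as `Br[c:4]1o[cH:2][cH:5][cH:8]1.COC(OC)[CH:9]=[O:1]>>COC(OC)[C@H:9]1[C@H:2]2O[C@:4](Br)([CH:8]=[CH:5]2)[O:1]1`, and the acetoxymethyl member has `CC(=O)OC[CH:9]=[O:1]` as its aldehyde in place of `COC([CH:9]=[O:1])OC`. Two bonds form in each, C2-C9 and C4-O1, and C5-C8 rises to a double bond, while C9-O1, C2-C5 and C4-C8 drop to single bonds. The one change is the group on C9, an atom that gains a bond. In the dimethoxymethyl member the carbon attached to C9 bears two methoxy oxygens; in the acetoxymethyl member that carbon is a methylene bearing the ester oxygen.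

The forecaster reasoned that two oxygens at that carbon would pull electron density from C9 more strongly than a single ester oxygen. It expected the carbonyl acceptor orbital to lie lower and C9 to be a better partner for the furan carbon C2. The forecaster judged that the branching of the dimethoxymethyl group would offset this only in part. The forecaster concluded that the dimethoxymethyl member should have the lower barrier, and it guessed a size for that gap.

The level is ωB97M-V/def2-TZVP//B3LYP-D3(BJ)/def2-SVP in the gas phase, the energies are given in electronic energy and a barrier is counted from the separated molecules, unless something else is named. The blind forecast that the dimethoxymethyl member would have the lower barrier holds: the barrier in electronic energy above the separated molecules at ωB97M-V/def2-TZVP//B3LYP-D3(BJ)/def2-SVP in the gas phase for the dimethoxymethyl member, 20.4 kcal/mol, is lower than that for the acetoxymethyl member, 23.2 kcal/mol. As for the size of the gap, the blind forecast of 1.5 kcal/mol for the gap by which the dimethoxymethyl member would lie below the other, both barriers taken in electronic energy above the separated molecules at ωB97M-V/def2-TZVP//B3LYP-D3(BJ)/def2-SVP in the gas phase, came out 1.3 kcal/mol too small, which counts as a hit. In the calculation, the barrier in electronic energy above the separated molecules at ωB97M-V/def2-TZVP//B3LYP-D3(BJ)/def2-SVP in the gas phase of the dimethoxymethyl member lies 2.8 kcal/mol below that of the acetoxymethyl member.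

What remains is the transition state of each member. The transition state taken for each is exo, with the reacting atoms in a ring of six. By bond order is meant the Wiberg bond order in the IAO basis, at B3LYP-D3(BJ)/def2-SVP. The changed group stands on C9, one end of the new bond C2-C9. The other new bond is C4-O1. C2-C9 is further along than C4-O1 at the transition state of the dimethoxymethyl member, and at the transition state of the acetoxymethyl member, C4-O1 is less advanced than C2-C9. Set side by side, the two members are about the same in the mean share of their change in bond order that the two forming bonds have made, the share of its change in bond order that C2-C9 has made, the share of its change in bond order that C4-O1 has made and the synchronicity, all at the transition state. The transition state is central in both members. At the end of the path, the reaction energy in electronic energy between the separate, relaxed molecules of the two sides at ωB97M-V/def2-TZVP//B3LYP-D3(BJ)/def2-SVP in the gas phase for the dimethoxymethyl member, -5.0 kcal/mol, is lower than that for the acetoxymethyl member, -2.8 kcal/mol. At the level of the geometries, the barrier in electronic energy above the separated molecules at B3LYP-D3(BJ)/def2-SVP in the gas phase for the dimethoxymethyl member, 18.7 kcal/mol, is lower than that for the acetoxymethyl member, 20.8 kcal/mol.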